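A: The forecaster could see the structures, the bonds that change, the level and the medium. It could see no number from the calculation.

B: Then show me what it had.

A: The reaction as drawn is `Clc1c(Cl)c(ccc1)/[CH:9]=[CH:5]/C(=O)c1[nH]ccc1.[CH:8]1=[CH:1]C[CH:4]=[CH:2]1.C(c1cc(NC(=S)Nc2cc(cc(C(F)(F)F)c2)C(F)(F)F)cc(C(F)(F)F)c1)(F)(F)F>>Clc1c([C@@H:9]2[C@@H:5](C(=O)c3ccc[nH]3)[C@H:4]3C[C@@H:1]2[CH:8]=[CH:2]3)cccc1Cl.c1(cc(cc(c1)NC(=S)Nc1cc(cc(c1)C(F)(F)F)C(F)(F)F)C(F)(F)F)C(F)(F)F`.

A: Read left to right, the step is a Diels-Alder reaction of an unsaturated carbonyl compound with a thiourea or squaramide beside it.

B: What changes between the two sides?

A: Two bonds form, C9-C1 and C5-C4. C5 bears the carbonyl group and C9 the dichlorophenyl ring. C5-C9 becomes single, C1-C8 and C2-C4 each drop to a single bond, and C8-C2 turns into a double bond. The diaryl thiourea stands unchanged on both sides.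

B: What did the forecaster make of the two new bonds?

A: The forecaster reasoned that the thiourea would bind the carbonyl oxygen through both of its nitrogen hydrogens. It reasoned that this binding would pull electron density from the substrate. It thought that the acceptor coefficient should be largest on C9, so C9-C1 should run ahead of C5-C4.

B: And what stood against that?

A: The forecaster argued that the ortho chlorine on the ring at C9 would hinder approach. It thought that the pyrrole ring would donate into the carbonyl and reduce its acceptor strength. It concluded that the two distances should differ clearly but moderately.

B: And the barrier?

A: The forecaster thought that the aryl group on C9 would raise the barrier. It thought that binding to the thiourea would reduce it. The forecaster assumed that the partners would attract each other at the reference minimum. It reasoned that this attraction should be included in the reference. It balanced these effects to reach its figure.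

B: Now the calculation. What stands behind it?

A: Both energies and geometries were obtained with the neural network potential OrbMol v2. The potential was fitted to ωB97M-V in def2-TZVPD. A small network taught on similar steps at the potential's target DFT level corrected both geometries and energies. Values are gas-phase electronic energy, measured from the minimum at the start of the path; at the start of the path the molecules form a single complex.

B: How long are the new bonds at the saddle point?

A: The saddle point shows C9-C1 of length 2.12 Å at the transition state; the forecast of 2.10 Å for C9-C1 came out 0.02 Å too short. The other new bond has C5-C4 at 2.33 Å at the saddle point; the guess of 2.45 Å for C5-C4 turned out 0.12 Å too long. C5-C4 in the transition structure, 2.33 Å, is longer than C9-C1, 2.12 Å.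

B: And in the product?

A: The product has C9-C1 of length 1.57 Å at the end of the path, beside a C5-C4 separation of 1.58 Å in the path's last minimum.

B: What do the bonds look like at the transition state?

A: Bond orders are Wiberg values, from GFN2-xTB. The two new bonds appear with C9-C1 with a bond order of 0.35 at the saddle point and C5-C4 with a bond order of 0.24. The bonds drawn double in the reactants appear with C5-C9 with a bond order of 1.41, C1-C8 with a bond order of 1.43 and C2-C4 with a bond order of 1.50. The bond drawn single in the diene appears with C8-C2 with a bond order of 1.39.

B: What about the energy of the whole step?

A: The step has a reaction energy of -23.0 kcal/mol, between the minima at either end, where the products lie together as one complex.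

B: And how high is the saddle point?

A: The calculation yields a 16.1 kcal/mol barrier; the blind forecast of 16.0 kcal/mol for the barrier was 0.1 kcal/mol too low. A single conformer and arrangement of the partners was followed, and a lower one may exist. Not drawn is a hydrogen bond at all three points, from a hydrogen on nitrogen of the diaryl thiourea to a carbonyl oxygen. The carbonyl group on the alkene lies away from the diene (exo), and the other approach is not told here.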